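How high is the climb that joins these two open-chain molecules into one ring, and where along it does the transition state stand? The step as drawn is `CC(=O)O/[CH:4]=[CH:9]/[CH:7]=[CH2:1].CO/[CH:3]=[CH:5]/C#N>>CO[C@H:3]1[CH2:1][CH:7]=[CH:9][C@H:4](OC(C)=O)[C@@H:5]1C#N`. As drawn, from left to right, this step is a Diels-Alder reaction. Partner A is `[CH2:1]=[CH:7]/[CH:9]=[CH:4]/OC(C)=O`, which bears C1, C4, C7 and C9, and partner B is `CO/[CH:3]=[CH:5]/C#N`, which bears C3 and C5.

Start with the structures. C1 is the methylene end of partner A, and C4, at its other end, carries the ester oxygen. In partner B, C3 carries the methoxy group and C5 carries the cyano group. Two bonds form, C1-C3 and C4-C5, and a six-membered ring closes through C1, C7, C9, C4, C5 and C3. C7-C9 rises to a double bond. C1-C7, C9-C4 and C3-C5 each drop to a single bond.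

What has to be known next is the geometry of the saddle point. The transition state in hand is endo, with the cyano group as the reference group, and its reacting atoms form a ring of six atoms. The optimised structure has C1-C3 at 2.11 Å and C4-C5 at 2.27 Å at the transition state. Lengths alone leave open how much bond is there. By bond order is meant the Wiberg bond order in the IAO basis, by charge the IAO charge, at B3LYP-D3(BJ)/def2-SVP. How much bond exists across each gap? The calculation finds a bond order of 0.44 for C1-C3 at the transition state and a bond order of 0.33 for C4-C5. The three bonds drawn double show a bond order of 1.44 for C1-C7, a bond order of 1.41 for C9-C4 and a bond order of 1.31 for C3-C5. The drawn single bond between C7 and C9 stands at a bond order of 1.43 for C7-C9.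

What share of the change is that? C1-C3 has covered 44% of the way to its product bond order, and C4-C5 has covered 35% of the way to its product bond order. On average the two forming bonds stand at 39% of their change in bond order, and this is an early transition state. Does the path pause anywhere? The path runs in one stage, with a synchronicity of 0.88 at the transition state.

Which partner supplies electrons on the way up? Partner A has given up 0.07 e of charge at the transition state, and partner B has taken up 0.07 e of charge at the transition state. Which pairing of frontier orbitals has the narrower gap? The gap from the HOMO of partner B to the LUMO of partner A at B3LYP-D3(BJ)/def2-SVP, 5.9 eV, is larger than the gap from the HOMO of partner A to the LUMO of partner B at B3LYP-D3(BJ)/def2-SVP, 5.3 eV.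

That leaves the height. Unless the sentence names something else, read every energy as electronic energy at ωB97M-V/def2-TZVP on geometries from B3LYP-D3(BJ)/def2-SVP in the gas phase and every barrier as measured from the separated molecules. The calculation puts the climb at a barrier of 23.2 kcal/mol above the separated molecules, in electronic energy at ωB97M-V/def2-TZVP//B3LYP-D3(BJ)/def2-SVP in the gas phase. Where does the step end? The two sides of the reaction are separated by a -41.6 kcal/mol reaction energy between the separate, relaxed molecules of the two sides, in electronic energy at ωB97M-V/def2-TZVP//B3LYP-D3(BJ)/def2-SVP in the gas phase.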